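A: Read the drawing before anything else: `C[CH2:5][N+:6](C)(C)/C=[C-:2]/N>>C[CH2:5]/[C:2](N)=C\[N:6](C)C`. N6 is a quaternary nitrogen with a formal positive charge. It bears two methyl groups, the ethyl group through C5, and a vinyl carbon. That vinyl carbon is doubly bonded to C2, which has the formal negative charge and an amino group.

B: And C5 itself?

A: A methylene carbon with one methyl group on it, bonded to N6 in the reactant `CC[N+](C)(C)/C=[C-]/N`.

B: Which bonds change?

A: Two. C5-N6 breaks and C5-C2 forms. In the product `C[CH2:5]/[C:2](N)=C\[N:6](C)C` the ethyl group sits on C2, N6 is a neutral dimethylamino nitrogen, and both formal charges are gone.

B: The reacting atoms with the vinyl carbon between them make a ring of four atoms at the saddle point. What would one expect from the structures alone?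

A: The forecaster reasoned that the loss of both charges should put the product below the reactant by a wide margin. It thought the amino group on C2 would make the carbanion eager to bond, and that the positive charge would make N6 a good leaving centre. The forecaster pictured a tight four-membered arrangement, so it expected a barrier that the driving force should keep moderate.

B: And the geometry?

A: The forecaster expected an early saddle point, with the breaking bond stretched and the forming bond still long. It guessed that C5-N6 would be further along than C5-C2.

B: Then the lengths.

A: The calculation places C5-C2 at 2.43 Å and C5-N6 at 2.13 Å at the transition state. On the forming bond: the forecast of 2.25 Å for C5-C2 came out 0.18 Å too short. On the breaking bond: the forecast of 2.05 Å for C5-N6 came out 0.08 Å too short, which counts as a hit.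

B: Lengths of different bond types are awkward to set side by side. What do you mean by bond order here?

A: A definition is due: by bond order is meant the Wiberg bond order in the IAO basis, by charge the IAO charge, at B3LYP-D3(BJ)/def2-SVP on the data set's geometries. The calculation gives a bond order of 0.41 for C5-C2 at the transition state and a bond order of 0.39 for C5-N6.

B: As shares of each bond's own change?

A: On how far each has come: C5-C2 has made 38% of its change in bond order, and C5-N6 has made 58% of its change in bond order. On the two changing bonds: the blind forecast that C5-N6 would be further along than C5-C2 at the transition state has the numbers leaning in its favour: they put C5-N6 ahead, though not by enough on every measure for a firm call.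

B: Where does the saddle point stand between the two sides?

A: On the average of both: the two forming and breaking bonds have made 48% of their change in bond order on average at the transition state. By that measure this is a central transition state.

B: Is charge piled on the carbon between the two partners?

A: The calculation puts -0.15 e on C5 at the transition state, beside -0.15 e on C2 and -0.07 e on N6.

B: Now the energies. State the convention.

A: For what comes next, the level is B3LYP-D3/TZVP in the gas phase and the energies are given in electronic energy, unless something else is named; a barrier is counted from the reactant as the data set optimised it on its own. Bond orders and charges are ours, at B3LYP-D3(BJ)/def2-SVP on the geometries of the RGD1 data set; the energies are that set's own, at B3LYP-D3/TZVP; the set assigned the saddle point to this reaction with a trained classifier, and it reports no path followed from it at a DFT level.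

B: How high is the climb?

A: The calculation gives a barrier of 32.8 kcal/mol in electronic energy at B3LYP-D3/TZVP in the gas phase (above the reactant as the data set optimised it on its own). On the height: the blind forecast of 24.0 kcal/mol for the barrier in electronic energy at B3LYP-D3/TZVP in the gas phase (above the reactant as the data set optimised it on its own) came out 8.8 kcal/mol too low.

B: How do the two sides compare?

A: The calculation gives a reaction energy of -62.4 kcal/mol in electronic energy at B3LYP-D3/TZVP in the gas phase (between the molecules of the two sides, each as the data set optimised it on its own).

B: And the way back?

A: For the reverse reaction the calculation gives a reverse barrier in electronic energy at B3LYP-D3/TZVP in the gas phase (above the product as the data set optimised it on its own) that comes to 95.2 kcal/mol.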